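Start at the bond that turns: a single bond from a nitrogen of a five-membered ring with three nitrogens to a carbon of a pair of fused six-membered rings. You see it first in `C([S:3][c:10]1nn[c:8](C([F:2])(F)F)[n:6]1-[c:7]1[c:1]2[cH:9]cccc2cc[cH:4]1)C(Nc1c(Cl)cc(cc1)S(=O)(N)=O)=O`, compound P, where the bond is N6-C7, and again in `[cH:13]1[c:19](-[n:12]2[c:11]([C:17](F)([F:18])[F:14])nn[c:21]2[S:22]CC(=O)Nc2ccc(S(N)(=O)=O)cc2Cl)[c:15]2[n:20]c(C)ccc2cc1`, compound Q, where it is N12-C19. Both share one tail: from a sulfur on the five-membered ring, a methylene and an amide lead to a benzene ring carrying chlorine and a sulfonamide group. Behind the structures and energies stands OrbMol v2, which is a neural network potential. Which atoms flank each axis? Next to the axis of compound P, C1 belongs to a fused ring, C4 bears a hydrogen, C10 bears a sulfur substituent and C8 bears a trifluoromethyl group. Next to the axis of compound Q, C21 bears a sulfur substituent, C11 bears a trifluoromethyl group, C15 belongs to a fused ring and C13 bears a hydrogen. Read those two lists side by side and you find the same pattern on both sides of the axis.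

The difference sits one atom beyond the fusion carbon. Past C1 of compound P comes a ring carbon bearing H9, and both fused rings are all carbon. Past C15 of compound Q comes the ring nitrogen N20, which bears no hydrogen, and the carbon next to that nitrogen carries a methyl group. Picture a door swinging on the axis: each flank of the five-membered ring has to sweep past a flank of the fused side. The step, each time, is the passage of two linked aromatic rings through a common plane. Keep your eye on the flanking pairs as you follow compound P through it. Going through the plane brings C10 of compound P past C4 and C8 past C1. How far do the rings turn? The angle between the two ring planes of compound P goes from about 85° before the turn to 11° at the saddle and to about 85° after the turn. The dihedral angle C10-N6-C7-C1 of compound P measures 170° in the transition structure. How tight do the passages get? Where C10 of compound P passes C4, S3···H4 closes to 2.19 Å at the saddle, and where C8 of compound P passes C1, F2···H9 closes to 1.99 Å at the saddle point. Does the frame around the axis give way? At the transition state the angle N6-C7-C1 of compound P comes to 126°; it is 118° before the turn and 118° after the turn. Before the turn N6-C7 of compound P is 1.43 Å, at the transition state 1.46 Å, after the turn 1.43 Å. What does all this cost? Numbers mean gas-phase electronic energy, counted from the starting minimum. The turn crosses a saddle point 35.5 kcal/mol above the start for compound P. Each barrier comes from one starting conformer only. Counted from the start, the final form of compound P is 1.0 kcal/mol higher, and from there you face a return barrier of compound P of 34.5 kcal/mol. The potential was fitted to ωB97M-V with def2-TZVPD.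

Now take compound Q through the same kind of turn, and watch N20 in the place of H9. Going through the plane brings C21 of compound Q past C13 and C11 past C15. Before the turn the angle between the two ring planes of compound Q is about 80°, at the saddle point 4°, after the turn about 70°. At the saddle point the torsion C21-N12-C19-C15 of compound Q comes to 180°. Which contacts does the passage make? At the saddle point, where C21 of compound Q meets C13, S22···H13 is down to 2.11 Å, and where C11 of compound Q passes C15, the nearest approach is F18···N20 at 2.56 Å. Do the bonds at the axis move too? N12-C19 of compound Q moves from 1.43 Å through 1.46 Å in the transition structure to 1.43 Å. The angle N12-C19-C13 of compound Q goes from 121° before the turn to 119° in the transition state and to 120° after the turn. Does anything else move? The group joined through C11-C17 of compound Q turns as well, and the torsion N12-C11-C17-F14 of compound Q is -83° at the transition state. And the energy? Here the path runs over a saddle point 29.7 kcal/mol above the start for compound Q. The second minimum of compound Q sits 2.9 kcal/mol above the first, and the return takes a barrier of 26.8 kcal/mol for the way back of compound Q. A single transition state was computed for each molecule, and others may exist. Set the two side by side, using the same count from start to saddle point for each. Compound Q passes over a barrier 5.8 kcal/mol lower than that of compound P. Now read that comparison with both whole drawings before you. The molecules differ in more than the groups next to the axis.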